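Let us put the step on the board: `C([C@@H:8]([CH2:3]N1C(=O)C2SCCSC=2C1=O)[O:4][C:5](=[O:6])C)N(CC)CC>>C1(=O)N(C(=O)C2=C1SCCS2)/[CH:3]=[CH:8]\CN(CC)CC.[OH:6][C:5](=[O:4])C`. The drawing shows a loss of acetic acid from an acetate.

The forecaster pictured one concerted act in a cyclic transition state. It reasoned that the carbonyl oxygen O6 would reach back for H3 on C3 while C8-O4 would break and a double bond would develop between C3 and C8. The forecaster thought that C8 would carry partial positive charge and the acetate unit partial negative charge. The forecaster judged that a secondary C8 would help. The forecaster argued that the two nitrogens near C8 would withdraw inductively and give cationic character there little support. It reasoned that the imide would make H3 more acidic, which should favour a more advanced proton transfer and offset part of that penalty. The cis arrangement of the two substituents on the new double bond should add a further cost. The forecaster concluded that these effects would roughly cancel. For the moving hydrogen the forecaster expected a place close to the centre between C3 and O6. It reasoned that an acidified C3-H3 and a strongly basic O6 would leave H3 slightly nearer O6.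

Now we read the drawn structures ourselves, bond by bond. On the left, C3 holds H3 and the ring nitrogen, and C8 holds O4 of the acetate. On the right, the former H3 sits on O6 of acetic acid. O6-H3 forms, while C8-O4 and C3-H3 break. C5-O6 turns into a single bond, O4-C5 rises to a double bond, and C8-C3 turns into a double bond.

The lengths come next. We take up the two bonds that break: the computation finds a C3-H3 length of 1.09 Å in the path's first minimum and a C8-O4 distance of 1.44 Å at the reactant end. Now to the saddle point itself. On the hydrogen's new partner, the computed structure has O6-H3 at 1.29 Å in the transition state. The forecast of 1.29 Å for O6-H3 came out right to the printed digit. For comparison, the acetic acid has O6-H3 of length 0.98 Å in the path's last minimum. On the carbon side of the same hydrogen we read a C3-H3 distance of 1.34 Å in the transition state. The guess of 1.33 Å for C3-H3 proved 0.01 Å too short. The bond to the leaving oxygen stands at a C8-O4 distance of 2.01 Å at the saddle point.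

How far has each bond come? Wiberg bond orders stem from GFN2-xTB. For the hydrogen and the leaving oxygen we have O6-H3 with a bond order of 0.37 at the saddle, C3-H3 with a bond order of 0.44 and C8-O4 with a bond order of 0.33. In the carboxyl unit the computed values are C5-O6 with a bond order of 1.43 and O4-C5 with a bond order of 1.47. Between the two carbons of the new double bond stands C8-C3 with a bond order of 1.34.

That leaves the height of the step. Barriers count from the minimum at the start of the path, as gas-phase electronic energy. Energies and geometries stem from OrbMol v2, a neural network potential. The potential stands in for ωB97M-V with def2-TZVPD. A small network taught on related steps at the potential's target DFT level corrected the electronic energies. For the whole step the computation yields a 10.2 kcal/mol reaction energy, between the two end minima, where the products stay together as one complex. The climb to the saddle point comes out as a 51.5 kcal/mol barrier. The blind forecast of 46.0 kcal/mol for the barrier turned out 5.5 kcal/mol too low. The barrier is that of a single starting conformer. Electronic energies hold no zero-point energy, while a hydrogen moves in this step. The drawing leaves out a hydrogen bond from the former H3 to a carbonyl oxygen, present at the end.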